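`C[C:4](=[CH2:5])[O:1][CH2:8]/[CH:2]=[CH:3]/c1cccnc1`

Let us start with the bonds. C5-C3 forms and O1-C8 breaks, and that is the whole of the making and breaking in `C[C:4](=[CH2:5])[O:1][CH2:8]/[CH:2]=[CH:3]/c1cccnc1>>C[C:4]([CH2:5][C@@H:3](c1cccnc1)[CH:2]=[CH2:8])=[O:1]`. Around them the drawn orders shift: C4-O1 rises to a double bond, C8-C2 rises to a double bond, C5-C4 drops to a single bond, C2-C3 drops to a single bond. We go from the enol ether `[CH2:5]=[C:4](C)[O:1][CH2:8]/[CH:2]=[CH:3]/c1cccnc1` to the ketone `[CH2:8]=[CH:2][C@@H:3]([CH2:5][C:4](C)=[O:1])c1cccnc1`, and C3, which carries the pyridyl ring, becomes a stereocentre. At the saddle point the reacting atoms form a ring of six atoms, and its shape is a boat.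

Now we need an energy, and with it a convention. For everything we write on the board, the level is B3LYP-D3(BJ)/def2-SVP in the gas phase and the energies are given in electronic energy, unless something else is named; a barrier is counted from the reactant at its lowest located minimum. The saddle point and the minima on both sides were optimised at that level; each other level is a single point on those geometries.

What is open? How far does the barrier of this step differ when we go to another level? And what does the dispersion term do here?

We take the shifts before the barriers, beginning with the dispersion term: at B3LYP-D3(BJ)/def2-SVP, in electronic energy, the D3(BJ) dispersion term lowers the barrier, counted from the reactant at its lowest located minimum, by 5.2 kcal/mol. Next we keep to the name of the geometry's own level and change what follows it: set against B3LYP-D3(BJ)/def2-SVP, B3LYP/6-31G(d)//B3LYP-D3(BJ)/def2-SVP raises the barrier, counted from the reactant at its lowest located minimum, by 3.3 kcal/mol, both in electronic energy in the gas phase. Then the other names on our list, one at a time. Set against B3LYP-D3(BJ)/def2-SVP, M06-2X/6-31G(d)//B3LYP-D3(BJ)/def2-SVP raises the barrier, counted from the reactant at its lowest located minimum, by 7.9 kcal/mol, both in electronic energy in the gas phase. Set against B3LYP-D3(BJ)/def2-SVP, PBE0-D3(BJ)/def2-SVP//B3LYP-D3(BJ)/def2-SVP raises the barrier, counted from the reactant at its lowest located minimum, by 3.9 kcal/mol, both in electronic energy in the gas phase. Set against B3LYP-D3(BJ)/def2-SVP, ωB97X-D/def2-SVP//B3LYP-D3(BJ)/def2-SVP raises the barrier, counted from the reactant at its lowest located minimum, by 7.5 kcal/mol, both in electronic energy in the gas phase.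

How high, then, is the barrier itself in each case? Written out along the board, on the geometries optimised at B3LYP-D3(BJ)/def2-SVP, the saddle point's and those of the minima on both sides, the barrier in electronic energy above the reactant at its lowest located minimum in the gas phase comes to 30.0 kcal/mol at B3LYP-D3(BJ)/def2-SVP, 33.3 kcal/mol at B3LYP/6-31G(d), 35.2 kcal/mol at B3LYP/def2-SVP, 37.9 kcal/mol at M06-2X/6-31G(d), 33.9 kcal/mol at PBE0-D3(BJ)/def2-SVP and 37.5 kcal/mol at ωB97X-D/def2-SVP.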